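Question: for the fragmentation of `[H]/N=[CH:8]\[N:9](C)[C:5](=O)[NH:3]O` into `CN=C=O` and `[H]/N=C\NO`, describe the step from its structures and state how the computed barrier depends on the level of theory.

Answer: At the saddle point the reacting atoms N3, C5, N9 and C8 form a ring of four atoms, and every bond that changes lies in it. The labelled reaction is `[H]/N=[CH:8]\[N:9](C)[C:5](=O)[NH:3]O>>C[N:9]=[C:5]=O.[H]/N=[CH:8]\[NH:3]O`. In the reactant, N9 carries a methyl group and is bonded both to the carbonyl carbon C5 and to the imine carbon C8. C5 in turn is bonded to N3, the nitrogen that bears the hydroxyl group. In the products, N3 is attached to C8, and N9 stays with C5 in the methyl isocyanate fragment. Reading the two sides against each other gives the list of changes. N3-C8 forms. N9-C8 breaks. N3-C5 breaks. N9-C5 rises to a double bond. In effect the formimidoyl carbon C8 is handed from N9 to N3 while the urea carbon C5 gives up N3.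

The saddle point and the minima on both sides of it were optimised at B3LYP-D3(BJ)/def2-SVP in the gas phase; each other level is a single point on those geometries.

Three questions are open. How high is the barrier of this four-atom exchange? What does the dispersion term contribute to it? What does a change of level do to the number?

The convention comes before any energy: the level is B3LYP-D3(BJ)/def2-SVP in the gas phase and the energies are given in electronic energy, unless something else is named; a barrier is counted from the minimum at the reactant end of the path.

The shifts are taken in turn, beginning with the dispersion term. According to the calculation, at B3LYP-D3(BJ)/def2-SVP, in electronic energy, the D3(BJ) dispersion term moves the barrier, counted from the minimum at the reactant end of the path, by 0.2 kcal/mol, which counts as about the same. For the remaining level, set against B3LYP-D3(BJ)/def2-SVP, ωB97M-V/def2-TZVP//B3LYP-D3(BJ)/def2-SVP raises the barrier, counted from the minimum at the reactant end of the path, by 1.3 kcal/mol, both in electronic energy in the gas phase.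

The barriers themselves stand in one statement: with the saddle point and the minima on both sides kept as optimised at B3LYP-D3(BJ)/def2-SVP, the barrier in electronic energy above the minimum at the reactant end of the path in the gas phase comes to 53.8 kcal/mol at B3LYP-D3(BJ)/def2-SVP, 53.6 kcal/mol at B3LYP/def2-SVP and 55.1 kcal/mol at ωB97M-V/def2-TZVP.

The reaction energies are a separate matter. How do the product minima lie relative to the reactant minimum? At the geometry's own level the step has a reaction energy of 12.3 kcal/mol in electronic energy between the minima at the two ends of the path at B3LYP-D3(BJ)/def2-SVP in the gas phase. With the dispersion term left out, the computed value is a reaction energy of 10.9 kcal/mol in electronic energy between the minima at the two ends of the path at B3LYP/def2-SVP//B3LYP-D3(BJ)/def2-SVP in the gas phase. The third single point yields a reaction energy of 15.4 kcal/mol in electronic energy between the minima at the two ends of the path at ωB97M-V/def2-TZVP//B3LYP-D3(BJ)/def2-SVP in the gas phase.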